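Notes to self on the methoxy shift in `C[O:9]/[N+:1](C)=[C-:3]\[CH:5]=[C:6]=[O:2]`. On seeing the structures, the forecaster thought of a charge-separated chain that should collapse to a neutral molecule. As drawn, O9 sits on the positive N1, C3 carries the negative formal charge, and the chain runs on through C5 to C6, which bears O2. The product is `C[O:9][C:6](=[O:2])[CH:5]=[C:3]=[N:1]C`. O9-N1 breaks and C6-O9 forms, and the reacting atoms make a ring of five atoms at the saddle point.

The forecaster reasoned that the bond from oxygen to nitrogen should be weak, since the nitrogen already bears a positive charge and would become neutral once the oxygen leaves. It reasoned that the ketene carbon would take up an oxygen nucleophile with small reorganisation. The forecaster pictured the migrating oxygen as an internal alkoxide handed over to that carbon. The forecaster expected the step to release a lot of energy, because a charge-separated structure would turn into an ester and a ketenimine. From the weak bond, the willing carbon and that driving force, the forecaster concluded that the climb should be moderate. It expected an early saddle point, where the breaking bond would be only somewhat stretched and the new bond would still be long.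

Now the geometry. The optimised structures have O9-N1 measuring 1.47 Å at the reactant end of the path and O9-N1 measuring 1.69 Å at the transition state. On this distance: the forecast of 1.75 Å for O9-N1 was 0.06 Å too long, which counts as a hit. The other side of the ring has C6-O9 measuring 2.12 Å, against C6-O9 measuring 1.36 Å at the product end of the path. The blind forecast of 2.05 Å for C6-O9 at the transition state was 0.07 Å too short, which counts as a hit.

Next question for myself: how far have the two bonds come at the saddle point? A convention to fix for later: by bond order is meant the Wiberg bond order in the IAO basis, by charge the IAO charge, at B3LYP-D3(BJ)/def2-SVP. The calculation finds a bond order of 0.56 for O9-N1 at the transition state and a bond order of 0.23 for C6-O9. In terms of progress, O9-N1 stands at 33% of its change in bond order, and C6-O9 stands at 18% of its change in bond order. Averaged, the two forming and breaking bonds have made 25% of their change in bond order on average. As for where the saddle point lies, the blind forecast that the transition state would be early holds: the saddle point is early. Also worth keeping: the path has a single stage, and along the path O9-N1 changes before C6-O9. The saddle point has a single imaginary frequency of 353i cm-1.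

Finally the energies, with the convention stated once: the level is M06-2X/def2-TZVP//B3LYP-D3(BJ)/def2-SVP in the gas phase and the energies are given in electronic energy, unless something else is named; a barrier is counted from the minimum at the reactant end of the path. The two ends of the path are linked by a -74.8 kcal/mol reaction energy in electronic energy between the minima at the two ends of the path at M06-2X/def2-TZVP//B3LYP-D3(BJ)/def2-SVP in the gas phase. For the climb itself the computed result is a barrier in electronic energy above the minimum at the reactant end of the path at M06-2X/def2-TZVP//B3LYP-D3(BJ)/def2-SVP in the gas phase that comes to 9.4 kcal/mol. Set against that number, the blind forecast of 22.0 kcal/mol for the barrier in electronic energy above the minimum at the reactant end of the path at M06-2X/def2-TZVP//B3LYP-D3(BJ)/def2-SVP in the gas phase was 12.6 kcal/mol too high.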